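`c1ccc([C:9]#[N+:4][CH2-:6])cc1.C/[CH:2]=[CH:8]\OC(F)(F)F`

Two bonds have to be made, C9-C8 and C6-C2, and the reaction as drawn is `c1ccc([C:9]#[N+:4][CH2-:6])cc1.C/[CH:2]=[CH:8]\OC(F)(F)F>>C[C@@H:2]1[CH2:6][N:4]=[C:9](c2ccccc2)[C@@H:8]1OC(F)(F)F`. C9 carries the phenyl ring and is bonded to N4. C6 is the methylene end on N4. C8 bears the oxygen with its trifluoromethyl group, and C2 bears the methyl group. C8-C2 drops to a single bond, and C9-N4 drops from a triple to a double bond. The product holds a five-membered ring.

As drawn, from left to right, this step is a 1,3-dipolar cycloaddition of a nitrile ylide to an alkene.

What do I want to know? How high is the barrier of this step? And when I say the barrier, which number do I mean? There is one saddle point, yet it can be quoted in several ways. I will fix one reference and then alter one thing at a time.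

I need that reference stated: unless the sentence names something else, read every energy as electronic energy at ωB97M-V/def2-TZVP on geometries from B3LYP-D3(BJ)/def2-SVP in the gas phase and every barrier as measured from the separated molecules. On that footing, the calculation gives a 7.7 kcal/mol barrier at ωB97M-V/def2-TZVP//B3LYP-D3(BJ)/def2-SVP in the gas phase, in electronic energy, above the separated molecules.

Now I change the kind of energy and leave the structures alone. With zero-point energy I get an 8.6 kcal/mol barrier at ωB97M-V/def2-TZVP//B3LYP-D3(BJ)/def2-SVP in the gas phase, in electronic energy with zero-point energy, above the separated molecules. I check that move once more as a shift: at B3LYP-D3(BJ)/def2-SVP in the gas phase, electronic energy with zero-point energy in place of electronic energy moves the barrier, counted from the separated molecules, by 0.9 kcal/mol: the two values count as about the same.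

Enthalpy is the next kind, and here I find an 8.3 kcal/mol barrier at ωB97M-V/def2-TZVP//B3LYP-D3(BJ)/def2-SVP in the gas phase, in enthalpy, above the separated molecules. I note its shift too: at B3LYP-D3(BJ)/def2-SVP in the gas phase, enthalpy in place of electronic energy moves the barrier, counted from the separated molecules, by 0.6 kcal/mol: the two values count as about the same.

Free energy comes next, and the calculation puts the climb at a 21.9 kcal/mol barrier at ωB97M-V/def2-TZVP//B3LYP-D3(BJ)/def2-SVP in the gas phase, in free energy (harmonic, 1 atm), above the separated molecules. Written as a shift, at B3LYP-D3(BJ)/def2-SVP in the gas phase, free energy (harmonic, 1 atm) in place of electronic energy raises the barrier, counted from the separated molecules, by 14.2 kcal/mol.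

Now I treat the low modes another way, and I reach a 22.9 kcal/mol barrier at ωB97M-V/def2-TZVP//B3LYP-D3(BJ)/def2-SVP in the gas phase, in free energy (low modes after Grimme, 1 atm), above the separated molecules. Its shift I write down as well: at B3LYP-D3(BJ)/def2-SVP in the gas phase, free energy (low modes after Grimme, 1 atm) in place of electronic energy raises the barrier, counted from the separated molecules, by 15.2 kcal/mol.

One choice remains for me to vary. A standard state says at which concentration of each dissolved species a free energy is counted. I switch it and read a 20.0 kcal/mol barrier at ωB97M-V/def2-TZVP//B3LYP-D3(BJ)/def2-SVP in the gas phase, in free energy (harmonic, 1 M), above the separated molecules. As a shift, at B3LYP-D3(BJ)/def2-SVP in the gas phase, free energy (harmonic, 1 M) in place of electronic energy raises the barrier, counted from the separated molecules, by 12.3 kcal/mol.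

I keep that switch and return to the other treatment of the low modes, which gives a 21.0 kcal/mol barrier at ωB97M-V/def2-TZVP//B3LYP-D3(BJ)/def2-SVP in the gas phase, in free energy (low modes after Grimme, 1 M), above the separated molecules. I record this shift too: at B3LYP-D3(BJ)/def2-SVP in the gas phase, free energy (low modes after Grimme, 1 M) in place of electronic energy raises the barrier, counted from the separated molecules, by 13.3 kcal/mol.

Now I go back to electronic energy, keep the geometries, and change the method alone. With the saddle point and the minima on both sides kept as optimised at B3LYP-D3(BJ)/def2-SVP, the barrier in electronic energy above the separated molecules in the gas phase comes to 4.0 kcal/mol at B3LYP-D3(BJ)/def2-SVP, 10.3 kcal/mol at B3LYP/6-31G(d), 6.5 kcal/mol at M06-2X/6-311+G(d,p), 3.6 kcal/mol at PBE0-D3(BJ)/def2-SVP and 7.7 kcal/mol at ωB97M-V/def2-TZVP.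

I set each of these against the method that made the geometries. With B3LYP-D3(BJ)/def2-SVP as the reference, B3LYP/6-31G(d)//B3LYP-D3(BJ)/def2-SVP gives a barrier, counted from the separated molecules, that is 6.3 kcal/mol higher, in electronic energy in the gas phase. Next, with B3LYP-D3(BJ)/def2-SVP as the reference, M06-2X/6-311+G(d,p)//B3LYP-D3(BJ)/def2-SVP gives a barrier, counted from the separated molecules, that is 2.5 kcal/mol higher, in electronic energy in the gas phase. Finally, with B3LYP-D3(BJ)/def2-SVP as the reference, PBE0-D3(BJ)/def2-SVP//B3LYP-D3(BJ)/def2-SVP moves the barrier, counted from the separated molecules, by no more than 0.4 kcal/mol, in electronic energy in the gas phase: the two values count as about the same.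

Where does the step lead? The step ends with a -65.3 kcal/mol reaction energy at B3LYP-D3(BJ)/def2-SVP in the gas phase, in electronic energy, between the minima at the two ends of the path. It also has a -73.0 kcal/mol reaction energy at ωB97M-V/def2-TZVP//B3LYP-D3(BJ)/def2-SVP in the gas phase, in electronic energy, between the minima at the two ends of the path.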